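The bonds to be made in `C/[CH:5]=[CH:7]/O[CH:6]=[O:2]>>C[CH:5]1[O:2][CH:6]2O[CH:7]21` are C6-C7 and C5-O2, and C7-C5 and C6-O2 each drop to a single bond. The steps classed with this one are steps that start from one molecule, taken from a public data set and computed anew; they share one pattern of bonds with it: a carbon-carbon bond forms, a carbon-oxygen bond forms, a carbon-carbon double bond becomes a single bond and a carbon-oxygen double bond becomes a single bond. Of a structure only the changing bonds, and which of them have an atom in common, decide on membership; 9 non-hydrogen atoms is the largest member's size.

What is the starting molecule? It is the formate ester of an enol, a single open chain. C5 and C7 are the two carbons of the alkene: C5 carries a methyl group and a hydrogen, C7 carries a hydrogen and the ester oxygen, and the methyl group and that oxygen stand trans across the double bond as drawn. C6 is the formyl carbon. It carries a hydrogen, the double-bonded O2 and the same ester oxygen, which links it to C7.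

What does each new bond close? C6 and C7 are already linked through the ester oxygen, and C6-C7 closes a three-membered ring of these three atoms. C5-O2 closes a four-membered ring of C5, O2, C6 and C7. The two rings share the new bond between C6 and C7, giving a fused bicycle of five ring atoms. C6 now carries two ring oxygens, and C5 carries its methyl group beside O2.

Geometries from B3LYP-D3(BJ)/def2-SVP; on them electronic energies in the gas phase, barriers from the minimum at the reactant end of the path.

83.5 kcal/mol at B3LYP/def2-SVP, 83.1 kcal/mol at B3LYP-D3(BJ)/def2-SVP: this step's barrier moves by -0.4 kcal/mol between the two. For that change the class's median is -0.4 kcal/mol over 118 steps computed alike; eight of ten lie between -0.9 kcal/mol and +0.4 kcal/mol; this step lies inside that span. In the median the class hardly moves, by -0.4 kcal/mol: what matters is the allowance; what carries over to a next step computed alike is the barrier at B3LYP/def2-SVP plus the class's median, with an allowance of 0.8 kcal/mol, as an estimate of the barrier at B3LYP-D3(BJ)/def2-SVP: it held in eight of ten or more of these steps. For this step the sum of 83.5 kcal/mol and the median is 83.1 kcal/mol; the barrier at B3LYP-D3(BJ)/def2-SVP is 83.1 kcal/mol, 0.0 kcal/mol away, within the allowance; without the median the distance is 0.4 kcal/mol. This step is itself among the 118 steps counted.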